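`C[N-:4][N+:6]#[C:3]C(F)(F)F.N#CC[CH:5]=[CH2:8]`

Let us put the bonds on the board one by one. Two bonds have to be made: C3-C5 forms and N4-C8 forms. No bond is broken outright. What else changes in the drawing? C3-N6 is drawn triple in the starting material and double in the ring, and C5-C8 drops to a single bond.

Now the molecules themselves. We have `C[N-:4][N+:6]#[C:3]C(F)(F)F`, in which N4 carries a methyl group and the formal negative charge, N6 carries the formal positive charge, and C3 carries the trifluoromethyl group. Its partner is the alkene `N#CC[CH:5]=[CH2:8]`, where C8 is the free methylene end and C5 bears the methylene group that leads to the cyano group. The three atoms C3, N6 and N4 meet the two alkene carbons, so a ring of five atoms closes, and we arrive at `C[N:4]1[N:6]=[C:3](C(F)(F)F)[C@H:5](CC#N)[CH2:8]1`. In that ring C3 is joined to C5, the substituted carbon, and N4 is joined to C8.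

What do we want to know? How high is the climb? Where on the path does the transition state lie? How far have the two new bonds come there, and does one of them run ahead of the other? Does the path pass through one stage or through several?

We need our conventions on the board, because we are about to talk of energies and bond orders. For the energies, barriers are counted from the complex of the two partners; unless something else is named they are given in electronic energy, in the gas phase, at B3LYP-D3(BJ)/def2-SVP. For the rest, the charges are IAO charges and the bond orders are of Wiberg's kind, in the IAO basis.

We start at the reactant end and look at the two gaps that have to close, carbon to carbon and nitrogen to carbon. In the calculation, 2% into the stretch of the path in which the bonds change, the electronic energy at B3LYP-D3(BJ)/def2-SVP in the gas phase stands at 4.4 kcal/mol above the complex of the two partners; C3-C5 is 2.75 Å long (bond order 0.05), N4-C8 is 2.77 Å long (0.05).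

Next we go to the top. The path's own summit shows a barrier in electronic energy above the complex of the two partners at B3LYP-D3(BJ)/def2-SVP in the gas phase that comes to 7.7 kcal/mol. On the same geometry, the second level yields a barrier in electronic energy above the complex of the two partners at ωB97M-V/def2-TZVP//B3LYP-D3(BJ)/def2-SVP in the gas phase that comes to 10.9 kcal/mol.

Where is that summit placed? According to the computed path, the transition state lies at 38% of the stretch of the path in which the bonds change. As for its character, judged by how far the bond changes have come, the transition state is early.

Now the question of the two new bonds at that place. By the computed bond orders, C3-C5 and N4-C8 are about equally far along at the transition state. We can also ask where each of them passes the middle of its own change: C3-C5 reaches half of its change at 55% of the stretch of the path in which the bonds change, and N4-C8 reaches half of its change at 59% of that stretch.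

And the shape of the whole journey? Here the path has a single stage.

What remains is the product side. Beyond the summit we look again at the same two contacts, and at where the energy stands relative to our zero. On that side, 76% into the stretch of the path in which the bonds change, the electronic energy at B3LYP-D3(BJ)/def2-SVP in the gas phase stands at 14.7 kcal/mol below the complex of the two partners; C3-C5 is 1.85 Å long (bond order 0.79), N4-C8 is 1.96 Å long (0.71).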